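`[CH:1]#[N+:9][NH-:7].CC[C:8](C)=[CH2:4]>>CC[C@:8]1(C)[CH:1]=[N:9][NH:7][CH2:4]1`

`[CH:1]#[N+:9][NH-:7].CS(=O)(=O)[C:8](C)=[CH2:4]>>CS(=O)(=O)[C@@:8]1(C)[CH:1]=[N:9][NH:7][CH2:4]1`

Taken from left to right as drawn, the one reaction is a 1,3-dipolar cycloaddition of a nitrile imine to an alkene and so is the other.

Both the ethyl member and the methylsulfonyl member start from the same nitrile imine on the left-hand side: C1 carries one hydrogen and a triple bond to N9, N9 carries the positive charge, and N7, bonded to N9, carries one hydrogen and the negative charge. The second molecule on the left is an alkene with a methylene end, C4, double-bonded to C8. C8 also carries a methyl group and the group that varies. On the right-hand side of each reaction stands one molecule with a ring of five atoms, running C1, N9, N7, C4, C8 and back to C1. Two bonds are new there: C1-C8 and N7-C4. C8-C4 drops to a single bond, C1-N9 is a double bond in place of a triple one, and the charges on N9 and N7 are gone. The one changed group is ethyl in the ethyl member, attached through carbon, and methylsulfonyl in the methylsulfonyl member, attached through sulfur. On both sides it stands directly on C8, an atom whose bonds change: on the left an alkene carbon, on the right a ring carbon between C1 and C4.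

Lower means more negative or less positive, and a lower member is named only where the two differ by more than 1.0 kcal/mol; the level B3LYP-D3(BJ)/def2-SVP and electronic energy are common to the four reaction energies; either member's reaction energy is a difference between the separate, relaxed molecules of the two sides: right-hand side less left-hand side; structures are not part of the comparison: reactants and products are the gas-phase ones in both media.

In the gas phase the reaction energy of the ethyl member is -60.4 kcal/mol and that of the methylsulfonyl member -67.1 kcal/mol: a difference of 6.7 kcal/mol, and the methylsulfonyl member lies lower.

In a conductor-like polarizable continuum model of toluene the ethyl member shows a reaction energy of -59.7 kcal/mol, the methylsulfonyl member one of -65.7 kcal/mol: the methylsulfonyl member is lower in reaction energy by 6.0 kcal/mol.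

The methylsulfonyl member's reaction energy less the ethyl member's equals the energy of an exchange on paper, in which the methylsulfonyl member's reaction runs forwards and the ethyl member's backwards.

Between the gas phase and the conductor-like model of toluene the shifts in reaction energy are +0.7 kcal/mol for the ethyl member, +1.4 kcal/mol for the methylsulfonyl member; the difference between the two changes by 0.7 kcal/mol, from -6.7 kcal/mol to -6.0 kcal/mol.

In this class, where 149 pairs of 178 reactions are counted, a reaction energy shifts by 0.7 kcal/mol in the median, a difference by 0.4 kcal/mol (sizes only); eight in ten differences change by 0.6 kcal/mol at most; ranking is possible in the gas phase for 101 pairs: in the conductor-like model of toluene the ranking comes out the same in 92, opposite in none, too close to call in 9; this pair is part of that count.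

If the pair is a new one of this class, the difference in the conductor-like model of toluene can be put equal to the one in the gas phase, a rule that is off by 0.6 kcal/mol or less eight times out of ten; the lower member stays the lower in 92 of 101 pairs that can be ranked; single reaction energies are shifted more, but less than twice as much: 0.7 kcal/mol against 0.4 kcal/mol in the median; the 0.6 kcal/mol reflects how the differences scatter, not how accurate the continuum model is.

Carried over unchanged, this pair's difference would be off by 0.7 kcal/mol, outside the 0.6 kcal/mol allowed; in the gas phase as in the conductor-like model of toluene, the lower reaction energy belongs to the methylsulfonyl member.

How often such an estimate holds was counted on some computed cases of the class; for further cases it may hold less often.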